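Read across `CC(C)/[CH:9]=[S+:6]/[O-:1].FC(F)(F)[C:5]#[C:2]C(F)(F)F>>CC(C)[C@@H:9]1[S:6][O:1][C:2](C(F)(F)F)=[C:5]1C(F)(F)F`, two bonds have to be made, C9-C5 and O1-C2. C9-S6 drops to a single bond, and C5-C2 goes from a triple to a double bond. The atoms C9, S6, O1, C2 and C5 end up in a ring of five atoms, with a trifluoromethyl group on each of C2 and C5 and the isopropyl group on C9.

The step drawn here, read from left to right, is a 1,3-dipolar cycloaddition of a sulfine (a thiocarbonyl oxide) to an alkyne.

How high is the saddle point of this step? Which kind of energy is meant when one speaks of the barrier, and from which zero is it counted?

Unless something else is named, an energy here is an electronic energy at ωB97M-V/def2-TZVP on geometries from B3LYP-D3(BJ)/def2-SVP in the gas phase, and a barrier is counted from the separated molecules. The calculation gives this step a barrier of 12.7 kcal/mol in electronic energy above the separated molecules at ωB97M-V/def2-TZVP//B3LYP-D3(BJ)/def2-SVP in the gas phase.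

What becomes of that number from one kind of energy to the next? Zero-point energy comes in with a barrier of 13.6 kcal/mol in electronic energy with zero-point energy above the separated molecules at ωB97M-V/def2-TZVP//B3LYP-D3(BJ)/def2-SVP in the gas phase. Enthalpy brings a barrier of 13.2 kcal/mol in enthalpy above the separated molecules at ωB97M-V/def2-TZVP//B3LYP-D3(BJ)/def2-SVP in the gas phase.

And the free energy? The harmonic treatment shows a barrier of 27.3 kcal/mol in free energy (harmonic, 1 atm) above the separated molecules at ωB97M-V/def2-TZVP//B3LYP-D3(BJ)/def2-SVP in the gas phase. The treatment of the low modes after Grimme shows a barrier of 27.6 kcal/mol in free energy (low modes after Grimme, 1 atm) above the separated molecules at ωB97M-V/def2-TZVP//B3LYP-D3(BJ)/def2-SVP in the gas phase.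

Does the standard state matter as well? The standard state of a free energy for dissolved species is the fixed concentration to which every species is referred, here a molar one in place of a fixed gas pressure. Referred to that molar state, the harmonic treatment shows a barrier of 25.4 kcal/mol in free energy (harmonic, 1 M) above the separated molecules at ωB97M-V/def2-TZVP//B3LYP-D3(BJ)/def2-SVP in the gas phase. The low-mode version shows a barrier of 25.7 kcal/mol in free energy (low modes after Grimme, 1 M) above the separated molecules at ωB97M-V/def2-TZVP//B3LYP-D3(BJ)/def2-SVP in the gas phase.

From where is the climb counted? The calculation finds a barrier of 17.6 kcal/mol in electronic energy above the complex of the two partners at ωB97M-V/def2-TZVP//B3LYP-D3(BJ)/def2-SVP in the gas phase. Its low-mode counterpart is a barrier of 19.5 kcal/mol in free energy (low modes after Grimme, 1 atm) above the complex of the two partners at ωB97M-V/def2-TZVP//B3LYP-D3(BJ)/def2-SVP in the gas phase.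

How far apart do the two zeros lie? Counted from the complex of the two partners the barrier in electronic energy at B3LYP-D3(BJ)/def2-SVP in the gas phase is 8.9 kcal/mol higher than counted from the separated molecules. The depth of the complex is no sharp number here: in a double-zeta basis close partners borrow each other's basis functions, and that lowers both the complex and the transition state by a few kcal/mol against the separated molecules.

Where does the step lead? The path has a reaction energy in electronic energy between the minima at the two ends of the path at B3LYP-D3(BJ)/def2-SVP in the gas phase that comes to -65.7 kcal/mol. The step has a reaction energy in electronic energy between the minima at the two ends of the path at ωB97M-V/def2-TZVP//B3LYP-D3(BJ)/def2-SVP in the gas phase that comes to -56.4 kcal/mol.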